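Let us put the first structure on the board: `C=C=[N+]=[C-]NC(=O)O`, and with the labels we need, `C=[C:3]=[N+:1]=[C-:5][NH:4][C:7](=O)O`. We read it from the left. A terminal methylene carbon is doubly bonded to C3. C3 is doubly bonded to N1, which carries the formal positive charge. N1 is doubly bonded to C5, which carries the formal negative charge. That makes three cumulated double bonds in a row. Behind them, C5 holds N4 by a single bond, and N4 bears one hydrogen and the carboxyl carbon C7, with its carbonyl oxygen and its hydroxyl group.

What does the opening step change in this drawing? In step 1 C7-C3 forms and C7-N4 breaks. The carboxyl group has one neighbour in the reactant and another in the product: N4 on the one side, C3 on the other. We name the atoms that take part, going round: C7, N4, C5, N1, C3. At the transition state the reacting atoms form a ring of five atoms.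

The product is `C=C(N=C=N)C(=O)O`, with labels `C=[C:3]([N:1]=[C:5]=[NH:4])[C:7](=O)O`. Here C3 has three neighbours: the methylene carbon, doubly bonded, then N1, then C7. The formal charges are gone from the drawing. C3-N1 drops to a single bond and N4-C5 rises to a double bond, while N4 keeps its hydrogen. The bond between N1 and C5 is drawn double on both sides. What we have on the board, then, is a vinyl carbon that carries both the carboxyl group and a nitrogen-carbon-nitrogen unit with two cumulated double bonds.

How far has each of the two bonds at C7 come at the saddle point? The optimised geometry shows 2.01 Å for C7-C3 and 1.73 Å for C7-N4 at the saddle point of step 1. A word on the scale we use beside the lengths: the bond orders are of Wiberg's kind, in the IAO basis and the charges are IAO charges, at B3LYP-D3(BJ)/def2-SVP on the data set's geometries. On that scale we find C7-C3 with a bond order of 0.44 at the saddle point of step 1 and C7-N4 with a bond order of 0.58. Round the other side of the ring the calculation has N4-C5 with a bond order of 1.67, N1-C5 with a bond order of 1.68 and C3-N1 with a bond order of 1.35.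

And how high does this saddle point stand?

A barrier counts from the molecule before its step, optimised on its own, and stands, like every energy here, at B3LYP-D3/TZVP in the gas phase; all are electronic energies, without zero-point or thermal corrections. The energies are the RGD1 data set's own, at B3LYP-D3/TZVP; the set tied each saddle point to its reaction by a trained classifier and reports no path followed from any of them at a DFT level; bond orders and charges are ours, at B3LYP-D3(BJ)/def2-SVP on its geometries.

For this shift of the carboxyl group we write down a barrier of 50.3 kcal/mol for step 1. Beside it on the board stands a reaction energy of -34.6 kcal/mol for step 1.

We want to carry our labels into the next drawing, and we owe a word on what that is worth.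

One atom, one label, from the first structure to the last: that is our bookkeeping. Among like atoms of a molecule the calculations do not say which one carries a label on.

Now the second step, with `C=[C:3]([N:1]=[C:5]=[NH:4])[C:7](=O)O` as its reactant. In step 2 C7-C5 forms and C7-C3 breaks. By its label, C7 is the carboxyl carbon that we found on C3 in the product just drawn. Its neighbour in the new product is C5, the central carbon of the nitrogen-carbon-nitrogen unit. Which atoms take part this time? C7, C3, N1 and C5. At the transition state the reacting atoms form a ring of four atoms.

The product is `[H]/N=C(/N=C=C)C(=O)O`, with labels `[H]/[N:4]=[C:5](/[N:1]=[C:3]=C)[C:7](=O)O`. We read it from C5, which has three neighbours here: N4 with its hydrogen, doubly bonded, then N1, then C7. C3-N1 rises to a double bond and N1-C5 drops to a single bond. C3 stands between two double bonds, one to the methylene carbon and one to N1. No ring is drawn on either side, and no formal charge.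

How do the two bonds at C7 look at this saddle point? In the optimised structure we read 2.00 Å for C7-C5 and 1.97 Å for C7-C3 at the saddle point of step 2. The bond orders put C7-C5 with a bond order of 0.37 beside C7-C3 with a bond order of 0.41. For the two bonds at N1 we have C3-N1 with a bond order of 1.50 and N1-C5 with a bond order of 1.31.

How high is this one? The computed answer is a barrier of 87.4 kcal/mol for step 2. Seen from the product side there is a reverse barrier of 69.9 kcal/mol for step 2. Between the two sides we note a reaction energy of 17.6 kcal/mol for step 2.

With all three structures on the board, we can state the bookkeeping.

From the first structure to the last, by the labels: C7-C5 is there at the end and was not at the start; C7-N4 was there at the start and is not at the end; C7-C3 forms and breaks again on the way.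

What does the profile look like when we lay the two steps end to end?

No number here says that a molecule would take this road. Each step stands in the data set as an entry of its own, and we have laid them end to end: one entry's product is the next entry's reactant, and its energies in the two entries agree within 0.05 kcal/mol.

We mark the levels one after another, and begin with the saddle point of step 1 lying 50.3 kcal/mol above the starting molecule. Next on the board comes the product of step 1 lying 34.6 kcal/mol below the starting molecule. At that molecule we look both ways: the way on from the product of step 1, 87.4 kcal/mol to get over step 2's saddle point, is higher than the way back, 84.9 kcal/mol to get over step 1's. For the position of the second saddle point on our drawing: step 2's barrier, 87.4 kcal/mol, is counted from the product of step 1, which lies 34.6 kcal/mol below the starting molecule: so the saddle point of step 2 lies 52.8 kcal/mol above the starting molecule. At the right edge of the board, this chain ends 17.0 kcal/mol below the starting molecule. With the two steps side by side: the largest barrier, 87.4 kcal/mol, is step 2's, and no rise to a later saddle point is larger: judged by electronic energy, step 2 is the slowest step of this chain. And at the top of the drawing, the saddle point of step 2, 52.8 kcal/mol above the starting molecule, is the highest point of this chain.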